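The first thought on seeing the structures is a plain one: what exactly is drawn? `CS[C:10]1=[CH:8][C@@H:4]2[O:2][C:9](=O)[C@@:7]1(Cl)[CH:6]=[CH:1]2>>O=[C:9]=[O:2].CS[c:10]1[c:7](Cl)[cH:6][cH:1][cH:4][cH:8]1` Six carbons make the ring, in the sequence C7, C6, C1, C4, C8, C10, and a bridge of O2 and the carbonyl carbon C9 spans it from C4 to C7. C7 carries the chlorine and is joined to C10, which carries the methylthio group. C7-C9 and C4-O2 break, and the bridge leaves as one small molecule.

The step drawn here, read from left to right, is a retro-Diels-Alder loss of carbon dioxide from the bicyclic adduct of a 2-pyrone and an alkyne.

The forecaster reasoned that a benzene ring and carbon dioxide were a strong pull toward the products. It concluded that the transition state should come early, with the bridge only partly detached. C7 was thought to be an electron-poor quaternary centre whose bond to C9 should lengthen readily. The forecaster argued that the sulfur lone pair on neighbouring C10 would help the new aryl carbon at C7. C4-O2 should be shorter and stronger to begin with, and C4 would be only a tertiary centre. The forecaster expected C7-C9 to be the more stretched of the two bonds at the transition state. The forecaster argued that the pull toward the products should keep the barrier below what a generic two-bond cleavage would need. It reasoned that two bonds would still have to stretch.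

What has to be known first? For each breaking bond, two numbers are needed: where it starts and where it stands at the saddle point. For the carbon-carbon bond of the bridge, the optimised structures have a C7-C9 distance of 1.57 Å at the reactant end of the path and then a C7-C9 distance of 1.78 Å at the transition state. The forecast of 2.25 Å for C7-C9 is 0.47 Å longer than the calculated value.

The same two numbers are needed for the other bond of the bridge. The calculation has a C4-O2 distance of 1.47 Å at the reactant end of the path and then a C4-O2 distance of 1.91 Å at the transition state. The forecast of 2.05 Å for C4-O2 is 0.14 Å longer than the calculated value and counts as a hit. The guess that C7-C9 would be the more stretched bond does not hold: C4-O2 has stretched further.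

Lengths are one measure, and a careful reader will want a second. By bond order is meant the Wiberg bond order in the IAO basis, by charge the IAO charge, at B3LYP-D3(BJ)/def2-SVP. What is happening in the ring meanwhile? The two drawn double bonds show a C6-C1 bond order of 1.75 at the transition state and a C10-C8 bond order of 1.58. The drawn single bonds at C7 show a C7-C6 bond order of 1.08 and a C7-C10 bond order of 1.06. Those at C4 show a C1-C4 bond order of 1.13 and a C4-C8 bond order of 1.20. Inside the leaving bridge there is an O2-C9 bond order of 1.39.

And how far have the two breaking bonds come? The bond order of C4-O2 at the transition state, 0.45, is smaller than that of C7-C9, 0.62. C7-C9 has made 28% of its change in bond order at the transition state, and C4-O2 has made 49% of its change in bond order. On average the two breaking bonds stand at 39% of their change in bond order. As to the position of the saddle point along the path, the blind forecast that the transition state would be early holds: the saddle point is early.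

Does anything stand between the two ends of the path? The path has a single stage.

That leaves the energies, and any energy needs its convention stated. What follows is electronic energy at ωB97M-V/def2-TZVP on geometries from B3LYP-D3(BJ)/def2-SVP in the gas phase wherever nothing else is named, with each barrier counted from the reactant at its lowest located minimum. Between the two sides of the arrow the calculation places a reaction energy of -45.9 kcal/mol in electronic energy between the separate, relaxed molecules of the two sides at ωB97M-V/def2-TZVP//B3LYP-D3(BJ)/def2-SVP in the gas phase.

Does the surrounding medium matter for the height of the step? Going from the gas phase to a conductor-like polarizable continuum model of acetonitrile at B3LYP-D3(BJ)/def2-SVP, in electronic energy, lowers the barrier, counted from the reactant at its lowest located minimum, by 1.5 kcal/mol. Going from the gas phase to a conductor-like polarizable continuum model of toluene at B3LYP-D3(BJ)/def2-SVP, in electronic energy, moves the barrier, counted from the reactant at its lowest located minimum, by 0.8 kcal/mol, which counts as about the same.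

How high is the step itself, and how much does the answer depend on the method chosen? The barrier in electronic energy above the reactant at its lowest located minimum in the gas phase, always with the saddle point and the minima on both sides as optimised at B3LYP-D3(BJ)/def2-SVP, comes to 12.6 kcal/mol at B3LYP-D3(BJ)/def2-SVP, 12.5 kcal/mol at B3LYP/6-31G(d), 14.8 kcal/mol at PBE0-D3(BJ)/def2-TZVP, 16.0 kcal/mol at ωB97X-D/6-311+G(d,p) and 17.5 kcal/mol at ωB97M-V/def2-TZVP. The blind forecast of 27.0 kcal/mol for the barrier in electronic energy above the reactant at its lowest located minimum at ωB97M-V/def2-TZVP//B3LYP-D3(BJ)/def2-SVP in the gas phase lies 9.5 kcal/mol over the calculated value.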